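What sits on the reacting atoms of `COC/[CH:5]=[S+:8]/[O-:4].COC(=O)[C:7]#[C:9]C(F)(F)F>>COC[C@@H:5]1[S:8][O:4][C:7](C(=O)OC)=[C:9]1C(F)(F)F`? C5 carries one hydrogen and a methoxymethyl chain, and it is double-bonded to S8. S8 bears the positive charge and holds O4, which bears the negative charge. In the other molecule C7 bears the ester group and C9 the trifluoromethyl group, with a triple bond between them. What must change? C5-C9 forms and O4-C7 forms. C5-S8 drops to a single bond, and C9-C7 drops to a double bond. In the product, C5, S8, O4, C7 and C9 make a ring of five atoms.

The step drawn here, read from left to right, is a 1,3-dipolar cycloaddition of a sulfine (a thiocarbonyl oxide) to an alkyne.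

What might one expect from these structures alone? The forecaster reasoned that the ester group and the trifluoromethyl group would pull electron density out of the triple bond. It reasoned that the sulfine would donate into the alkyne. The forecaster judged that the distortion of both partners would be small and that the electronic match would be good. It concluded that the barrier should be low. For the energy of the whole step, the forecaster reasoned that two new sigma bonds would form and that the charge-separated sulfine would be quenched into a neutral ring. It thought the weak sulfur-oxygen bond of the ring would temper the energy released. The step should still run strongly in favour of the product.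

Before any of this can be tested, the terms must be fixed: barriers are counted from the separated molecules; unless something else is named they are given in electronic energy, in the gas phase, at ωB97M-V/def2-TZVP//B3LYP-D3(BJ)/def2-SVP. The calculation finds a barrier of 13.8 kcal/mol in electronic energy above the separated molecules at ωB97M-V/def2-TZVP//B3LYP-D3(BJ)/def2-SVP in the gas phase. The blind forecast of 10.0 kcal/mol for the barrier in electronic energy above the separated molecules at ωB97M-V/def2-TZVP//B3LYP-D3(BJ)/def2-SVP in the gas phase came out 3.8 kcal/mol too low.

Is a bare electronic energy the number to trust? Zero-point energy is the vibrational energy that a molecule keeps even in its lowest state. With that term included, the saddle point stands at a barrier of 14.8 kcal/mol in electronic energy with zero-point energy above the separated molecules at ωB97M-V/def2-TZVP//B3LYP-D3(BJ)/def2-SVP in the gas phase. What of heat content? Enthalpy brings a barrier of 14.3 kcal/mol in enthalpy above the separated molecules at ωB97M-V/def2-TZVP//B3LYP-D3(BJ)/def2-SVP in the gas phase. Free energy is the next thing to ask for, and it brings a barrier of 30.2 kcal/mol in free energy (harmonic, 1 atm) above the separated molecules at ωB97M-V/def2-TZVP//B3LYP-D3(BJ)/def2-SVP in the gas phase. The low modes need a treatment of their own, which gives a barrier of 30.1 kcal/mol in free energy (low modes after Grimme, 1 atm) above the separated molecules at ωB97M-V/def2-TZVP//B3LYP-D3(BJ)/def2-SVP in the gas phase. The standard state is the last choice, and with it the saddle point stands at a barrier of 28.2 kcal/mol in free energy (low modes after Grimme, 1 M) above the separated molecules at ωB97M-V/def2-TZVP//B3LYP-D3(BJ)/def2-SVP in the gas phase.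

From where has all this been counted? Every barrier so far starts at the separated molecules. A second count of the same saddle point brings a barrier of 20.1 kcal/mol in electronic energy above the complex of the two partners at ωB97M-V/def2-TZVP//B3LYP-D3(BJ)/def2-SVP in the gas phase. The same question in free energy brings a barrier of 21.4 kcal/mol in free energy (low modes after Grimme, 1 M) above the complex of the two partners at ωB97M-V/def2-TZVP//B3LYP-D3(BJ)/def2-SVP in the gas phase.

Where does the step lead? The step ends with a reaction energy of -58.5 kcal/mol in electronic energy between the separate, relaxed molecules of the two sides at ωB97M-V/def2-TZVP//B3LYP-D3(BJ)/def2-SVP in the gas phase. The blind forecast of -48.0 kcal/mol for the reaction energy in electronic energy between the separate, relaxed molecules of the two sides at ωB97M-V/def2-TZVP//B3LYP-D3(BJ)/def2-SVP in the gas phase came out 10.5 kcal/mol too high. The path has a reaction energy of -52.2 kcal/mol in electronic energy between the minima at the two ends of the path at ωB97M-V/def2-TZVP//B3LYP-D3(BJ)/def2-SVP in the gas phase. The geometry level has a reaction energy of -59.9 kcal/mol in electronic energy between the minima at the two ends of the path at B3LYP-D3(BJ)/def2-SVP in the gas phase.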